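`c1ccc([C:7]#[N+:2][CH2-:4])cc1.FC(F)(F)[C:5]#[N:1]`

The phenyl group sits on C7 of `c1ccc([C:7]#[N+:2][CH2-:4])cc1`, and the trifluoromethyl group sits on C5 of `FC(F)(F)[C:5]#[N:1]`. The product drawn on the other side is `FC(F)(F)[C:5]1=[N:1][CH2:4][N:2]=[C:7]1c1ccccc1`. The step drawn here, read from left to right, is a 1,3-dipolar cycloaddition of a nitrile ylide to a nitrile.

In the ylide, C7 has a triple bond to N2, which bears a formal positive charge, and N2 has a single bond to C4, a methylene carbon with a formal negative charge. The chain of these three atoms ends at C7 on one side and at C4 on the other, and these are the two atoms of the ylide that gain a new partner. The nitrile is an uncharged molecule: C5 has a triple bond to N1, and N1 carries no substituent. Two bonds form. C7-C5 joins the carbon bearing the phenyl group to the carbon bearing the trifluoromethyl group, and C4-N1 joins the methylene carbon to the nitrile nitrogen. No bond between two atoms is lost in the drawing. C5-N1 is drawn triple in the nitrile and double in the product, and the carbon-nitrogen bond at the phenyl-bearing carbon is likewise drawn triple in the ylide and double in the product. The product has no formal charges. Its five-membered ring runs through C5, N1, C4, N2 and C7, with the methylene carbon between the two ring nitrogens and with the two substituted carbons as direct neighbours.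

Both levels are run on one set of geometries, from B3LYP-D3(BJ)/def2-SVP; all energies are electronic energies in the gas phase; each reaction energy is taken between the separate, relaxed molecules of the two sides. From B3LYP-D3(BJ)/def2-SVP to ωB97M-V/def2-TZVP this step's reaction energy goes from -70.6 kcal/mol to -73.4 kcal/mol, a shift of -2.8 kcal/mol. For this class (39 counted steps), the shift has a median of -2.9 kcal/mol, eight of ten from -3.7 kcal/mol to -2.3 kcal/mol; among those counted, this step lies inside that span. For a further step in this class, its reaction energy at B3LYP-D3(BJ)/def2-SVP less 2.9 kcal/mol stands for the one at ωB97M-V/def2-TZVP; the margin is 0.8 kcal/mol, that span's farthest reach from its median; that margin is on the change of level alone. For this step the rule yields -70.6 kcal/mol less 2.9 kcal/mol, that is -73.5 kcal/mol; the value computed at ωB97M-V/def2-TZVP is -73.4 kcal/mol, 0.1 kcal/mol away, inside the margin.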